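What happens to this ring when it gives up its carbonyl carbon, and how high is the climb?

That is worth taking slowly, and the drawing comes before any number: `Cl[C:2]1=[C:7](c2ccccn2)[CH2:6][C:8](=[O:5])[CH2:1]1>>[O+:5]#[C-:8].Cl[C:2](=[CH2:1])[C:7](c1ccccn1)=[CH2:6]`. Read the groups off the reactant. The chlorine sits on C2 and the pyridyl ring sits on C7, and these two carbons share the ring double bond. The pyridyl ring is attached through the carbon next to its nitrogen. Beside C7 stands the methylene carbon C6, and beside C2 stands the methylene carbon C1. Both methylene carbons are bonded to the carbonyl carbon C8, which carries O5. The ring as drawn has five members.

Now compare the two sides of the arrow. On the right stand two molecules, carbon monoxide `[C-:8]#[O+:5]` and the diene `[CH2:1]=[C:2](Cl)[C:7](=[CH2:6])c1ccccn1`. Two bonds break, C1-C8 and C6-C8, and both of them are bonds to the carbonyl carbon. C1-C2 rises to a double bond, C7-C6 rises to a double bond, and C2-C7 drops to a single bond. The chlorine stays on C2 and the pyridyl ring stays on C7, so C1 and C6 become the two methylene ends of the diene. Carbon monoxide is drawn with a triple bond between C8 and O5.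

As drawn, from left to right, this step is a cheletropic loss of carbon monoxide from a cyclic ketone to a diene.

Before any calculation, look at what one would expect from the structures alone. The forecaster assumed a single transition state in which both bonds to C8 would be stretched. It pictured the reaction running in one continuous stage. The forecaster reasoned that the two sides of the ring would behave differently. The forecaster argued that breaking C6-C8 ahead of C1-C8 would put partial radical or allylic character on C7, and that the pyridyl ring would stabilize this better than the chlorine could at C2, but this premise is mistaken: the radical character would fall on C6 and C2, the ends of the allyl unit, and not on its middle carbon C7. On the forecaster's premise, C6-C8 should lengthen ahead of C1-C8, though both bonds should be partly broken at the saddle point. The transition state should be central, with a geometry like neither the reactant nor the product. The forecaster reasoned that the need to stretch two bonds would decide the height of the barrier, and that the pyridyl ring and the chlorine would lower it only slightly. It guessed a single figure for that height.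

Now we leave the expectations and turn to the calculation, and two conventions come along with it. Barriers are counted from the minimum at the reactant end of the path; unless something else is named they are given in electronic energy, in the gas phase, at B3LYP-D3(BJ)/def2-SVP. Charges are IAO charges and bond orders are Wiberg bond orders in the IAO basis.

Follow the molecule along its path, and keep your eye on the two bonds to C8. On the way up, look at how those two bonds stand: at 27% of the stretch of the path in which the bonds change the electronic energy at B3LYP-D3(BJ)/def2-SVP in the gas phase is 39.7 kcal/mol above the minimum at the reactant end of the path, with C1-C8 at 1.93 Å (bond order 0.69), C6-C8 at 1.71 Å (0.84).

Where does the top of the climb lie? The transition state comes at 55% of the stretch of the path in which the bonds change. On that position, the blind forecast that the transition state would be central holds: judged by how far the bond changes have come, the transition state is central.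

How high is that top? The calculation finds a 57.0 kcal/mol barrier in electronic energy above the minimum at the reactant end of the path at B3LYP-D3(BJ)/def2-SVP in the gas phase. Beside it stands a 57.9 kcal/mol barrier in electronic energy above the minimum at the reactant end of the path at ωB97M-V/def2-TZVP//B3LYP-D3(BJ)/def2-SVP in the gas phase. For the height, the blind forecast of 50.0 kcal/mol for the barrier in electronic energy above the minimum at the reactant end of the path at B3LYP-D3(BJ)/def2-SVP in the gas phase lies 7.0 kcal/mol under the calculated value.

Do the two bonds change at once, or one after the other? C1-C8 reaches half of its change at 45% of the stretch of the path in which the bonds change, and C6-C8 reaches half of its change at 52% of that stretch. The blind forecast that C6-C8 would change before C1-C8 along the path has the numbers leaning against it: they put C1-C8 ahead, though not by enough on every measure for a firm call.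

Now the profile as a whole. The forecast that the path would run in one stage holds: the path has a single stage.

Then cross to the other side of the saddle point and look at the same two bonds again. At 73% of the stretch of the path in which the bonds change the electronic energy at B3LYP-D3(BJ)/def2-SVP in the gas phase is 52.2 kcal/mol above the minimum at the reactant end of the path, with C1-C8 at 2.43 Å (bond order 0.15), C6-C8 at 2.30 Å (0.20). The point at 73% of that stretch is not the path's end: its energy stands 20.7 kcal/mol above the minimum at the product end of the path. The whole step comes out with a 31.5 kcal/mol reaction energy in electronic energy between the minima at the two ends of the path at B3LYP-D3(BJ)/def2-SVP in the gas phase. With the geometries unchanged, a better level, ωB97M-V/def2-TZVP, gives this step a reaction energy of +25.6 kcal/mol.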